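`C[c:8]1[n:10][n:1][cH:9][n:7][n:3]1.C[Si](C)(C)[C:2]#[CH:4]>>C[Si](C)(C)[C:2]1=[CH:4][C@:8]2(C)[N:10]=[N:1][C@H:9]1[N:7]=[N:3]2`

`C[c:8]1[n:10][n:1][cH:9][n:7][n:3]1.CC(C)(C)[C:2]#[CH:4]>>CC(C)(C)[C:2]1=[CH:4][C@@:8]2(C)[N:10]=[N:1][C@@H:9]1[N:7]=[N:3]2`

The pair shown is made of two reactions of a single class: each time, from left to right as drawn, a Diels-Alder reaction of an azine with an alkyne.

Both the trimethylsilyl member and the tert-butyl member start from one azine, a six-membered ring of four nitrogens and two carbons, with a methyl group on C8 and a hydrogen on C9. On the left-hand side of each reaction this ring stands beside a terminal alkyne, with C2 triple-bonded to C4 and a hydrogen on C4. On the right-hand side stands one bridged molecule: C8 and C9 are the ring-junction carbons, linked by three two-atom bridges, C4-C2, N10-N1 and N3-N7. Two bonds are new on the right, C8-C4 and C9-C2, and none is gone. C4-C2 drops from a triple to a double bond. N3-N7 and N10-N1 each rise to a double bond, while C8-N3, C8-N10, N7-C9 and N1-C9 each drop to a single bond. The one changed group is the substituent on C2: trimethylsilyl in the trimethylsilyl member, tert-butyl in the tert-butyl member. On the left-hand side it sits on the alkyne carbon C2. On the right-hand side it sits on that atom as a ring alkene carbon, bonded to C4 and C9. On both sides it stands directly on an atom whose bonds change.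

What is compared throughout is the electronic reaction energy at B3LYP-D3(BJ)/def2-SVP; reaction energies are ranked with their signs, the more negative being the lower, and not ranked at 1.0 kcal/mol or less apart; the four numbers rest on the structures optimised in the gas phase; one definition serves both members: right-hand side less left-hand side, taken between the separate, relaxed molecules of the two sides.

In the gas phase, -36.3 kcal/mol is computed as the reaction energy of the trimethylsilyl member, -40.6 kcal/mol as that of the tert-butyl member, so that the tert-butyl member lies 4.3 kcal/mol lower.

In a conductor-like polarizable continuum model of acetonitrile the trimethylsilyl member shows a reaction energy of -32.9 kcal/mol, the tert-butyl member one of -37.5 kcal/mol; the tert-butyl member's reaction energy is the lower of the two, by 4.6 kcal/mol.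

The difference, the tert-butyl member's reaction energy less the trimethylsilyl member's, is itself a reaction energy: that of a formal exchange, the tert-butyl member's reaction run forwards and the trimethylsilyl member's run backwards.

The step from the gas phase to the conductor-like model of acetonitrile changes the reaction energy of the trimethylsilyl member by +3.4 kcal/mol and that of the tert-butyl member by +3.1 kcal/mol; that takes the difference from -4.3 kcal/mol to -4.6 kcal/mol: a change of 0.3 kcal/mol.

Within the class (100 counted pairs from 84 reactions), 0.4 kcal/mol is the median size of a difference's change, 3.2 kcal/mol that of a reaction energy's shift; in eight pairs out of ten the change is 0.7 kcal/mol or less; for the 82 pairs that can be ranked in the gas phase, the ranking in the conductor-like model of acetonitrile is the same in 74, reversed in none and too close to call in 8; this pair was itself counted for the class.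

If a pair is a new one of this class, estimate the difference in the conductor-like model of acetonitrile by the one in the gas phase; eight times out of ten the two lie within 0.7 kcal/mol; in 74 of the 82 ranked pairs the lower member stays the same; single reaction energies are shifted at least twice as much, 3.2 kcal/mol against 0.4 kcal/mol in the median; the accuracy of the continuum model is not what these counts test.

Held against that rule, this pair's difference changes by 0.3 kcal/mol, within the rule's 0.7 kcal/mol; the tert-butyl member stays the lower member, in the gas phase and in the conductor-like model of acetonitrile.

How often such an estimate holds was counted on some computed cases of the class; for further cases it may hold less often.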